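The bonds to make and to break, by their labels, can all be read from this one line: `O=[C:8]=[CH:5]F.FC(F)(F)C=[C:3]=[O:1]>>O=[C:8]1[C@H:5](F)/[C:3](=C/C(F)(F)F)[O:1]1`.

The step drawn here, read from left to right, is a [2+2] cycloaddition of two ketenes to a 4-alkylidene beta-lactone (the diketene type).

What are the two molecules? On the left you have `O=[C:8]=[CH:5]F`, a ketene whose C5 carries one fluorine and one hydrogen, and whose C8 sits between C5 and a terminal oxygen, double-bonded to both. Beside it stands `FC(F)(F)C=[C:3]=[O:1]`, another ketene. Here C3 is the central carbon, double-bonded to O1 on one side and, on the other, to an unlabelled carbon that carries one hydrogen and the trifluoromethyl group.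

Which bonds are new? C5-C3 forms, joining carbon to carbon, and C8-O1 forms, joining carbon to oxygen. So two bonds form, each linking one ketene to the other. Does anything break outright? Nothing does: each molecule gives up one double bond and keeps the atoms on it. C5-C8 drops to a single bond, and C3-O1 drops to a single bond. Which double bonds stay in place? You can find two of them: the one from C8 to its terminal oxygen, and the one from C3 to the unlabelled carbon.

What do you hold at the end? You hold a four-membered ring of C8, C5, C3 and O1. C8 now bears O1 as well as its carbonyl oxygen. C5 now bears C3, and as drawn it is a stereocentre with its fluorine and hydrogen. C3 now bears C5, and its exocyclic double bond is drawn with a defined geometry.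

Counted from the separated molecules: electronic energies, gas phase, geometries from B3LYP-D3(BJ)/def2-SVP throughout. From B3LYP/def2-SVP to B3LYP-D3(BJ)/def2-SVP this step's barrier goes from 14.4 kcal/mol to 10.4 kcal/mol: by -4.0 kcal/mol. Among the 266 steps of its class computed alike the median move is -6.1 kcal/mol; between -7.6 kcal/mol and -4.8 kcal/mol lie eight of ten: this step lies over the upper end of that span. What to allow for on a next step of this class computed alike: 1.5 kcal/mol around the barrier at B3LYP/def2-SVP with the class's median added, as in eight of ten or more of these steps. On this step itself 14.4 kcal/mol with the median added gives 8.3 kcal/mol, 2.1 kcal/mol from the 10.4 kcal/mol at B3LYP-D3(BJ)/def2-SVP: outside that allowance.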